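Start with what the drawing gives you: `C[C@@H:7]1[CH:8]=[C:5](c2ncco2)[CH2:3][S:1]1(=O)=O>>C/[CH:7]=[CH:8]/[C:5](c1ncco1)=[CH2:3].O=[S:1]=O`. S1 carries two oxygens and is bonded to two carbons, C3 and C7. C3 is a methylene group, and C7 carries a methyl group and one hydrogen. Next to them stand the two carbons of the ring double bond: C8, with one hydrogen, is bonded to C7, and C5, bonded to C3, carries the oxazole ring. The starting ring has five atoms, one of them sulfur.

As drawn, from left to right, this step is a cheletropic loss of sulfur dioxide from a 3-sulfolene to a diene.

Reading across the arrow, C7-S1 breaks, C3-S1 breaks, C7-C8 rises to a double bond, C5-C3 rises to a double bond, and C8-C5 drops to a single bond. S1 leaves with both its oxygens, the methyl group stays on C7, and the oxazole ring stays on C5.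

How high is the climb to the saddle point of this step? Is that one number, or several? Where does the count start, and what happens to the number with another method or with a solvent around the molecule?

Unless something else is named, an energy here is an electronic energy at ωB97M-V/def2-TZVP on geometries from B3LYP-D3(BJ)/def2-SVP in the gas phase, and a barrier is counted from the reactant at its lowest located minimum. The calculation gives this step a barrier in electronic energy above the reactant at its lowest located minimum at ωB97M-V/def2-TZVP//B3LYP-D3(BJ)/def2-SVP in the gas phase that comes to 32.9 kcal/mol.

This step starts from one molecule, so there are no two partners to pull apart. Is there a second starting point all the same? The same saddle point then shows a barrier in electronic energy above the minimum at the reactant end of the path at ωB97M-V/def2-TZVP//B3LYP-D3(BJ)/def2-SVP in the gas phase that comes to 32.0 kcal/mol.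

Now leave the geometries alone and change the method.

With the saddle point and the minima on both sides kept as optimised at B3LYP-D3(BJ)/def2-SVP, the barrier in electronic energy above the reactant at its lowest located minimum in the gas phase comes to 19.3 kcal/mol at B3LYP-D3(BJ)/def2-SVP, 20.8 kcal/mol at B3LYP/6-31G(d), 27.7 kcal/mol at M06-2X/6-311+G(d,p), 29.7 kcal/mol at M06-2X/6-31G(d) and 32.9 kcal/mol at ωB97M-V/def2-TZVP. Each of these can be set against the method that produced the geometries. Going from B3LYP-D3(BJ)/def2-SVP to B3LYP/6-31G(d)//B3LYP-D3(BJ)/def2-SVP, in electronic energy in the gas phase, raises the barrier, counted from the reactant at its lowest located minimum, by 1.6 kcal/mol. Next, going from B3LYP-D3(BJ)/def2-SVP to M06-2X/6-311+G(d,p)//B3LYP-D3(BJ)/def2-SVP, in electronic energy in the gas phase, raises the barrier, counted from the reactant at its lowest located minimum, by 8.5 kcal/mol, and going from B3LYP-D3(BJ)/def2-SVP to M06-2X/6-31G(d)//B3LYP-D3(BJ)/def2-SVP, in electronic energy in the gas phase, raises the barrier, counted from the reactant at its lowest located minimum, by 10.4 kcal/mol.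

Last comes the surrounding medium: two solvents, each treated with two continuum models. Going from the gas phase to a conductor-like polarizable continuum model of acetonitrile at B3LYP-D3(BJ)/def2-SVP, in electronic energy, moves the barrier, counted from the reactant at its lowest located minimum, by 0.4 kcal/mol, which counts as about the same, and going from the gas phase to the SMD (solvation model based on density) continuum model of acetonitrile at B3LYP-D3(BJ)/def2-SVP, in electronic energy, moves the barrier, counted from the reactant at its lowest located minimum, by 0.4 kcal/mol, which counts as about the same. For the other solvent, going from the gas phase to a conductor-like polarizable continuum model of toluene at B3LYP-D3(BJ)/def2-SVP, in electronic energy, moves the barrier, counted from the reactant at its lowest located minimum, by 0.3 kcal/mol, which counts as about the same, and going from the gas phase to the SMD (solvation model based on density) continuum model of toluene at B3LYP-D3(BJ)/def2-SVP, in electronic energy, moves the barrier, counted from the reactant at its lowest located minimum, by 0.2 kcal/mol, which counts as about the same.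

The step ends at the diene `C=C(/C=C/C)c1ncco1` and sulfur dioxide, `O=S=O`. The calculation assigns the step a reaction energy of 14.0 kcal/mol in electronic energy between the minima at the two ends of the path at ωB97M-V/def2-TZVP//B3LYP-D3(BJ)/def2-SVP in the gas phase. Beside it stands a reaction energy of 2.2 kcal/mol in electronic energy between the minima at the two ends of the path at B3LYP-D3(BJ)/def2-SVP in the gas phase.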